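The forecaster could see the drawn structures and the bonds that change, and it could see no number of the calculation. It could read no energy, no length and no charge.

The step as drawn is `[CH:6]#[N+:7][CH2-:8].FC(F)(F)c1ccc(C[C:4]#[CH:1])cc1>>FC(F)(F)c1ccc(C[C:4]2=[CH:1][CH:6]=[N:7][CH2:8]2)cc1`. The step drawn here, read from left to right, is a 1,3-dipolar cycloaddition of a nitrile ylide to an alkyne. Partner A is `[CH:6]#[N+:7][CH2-:8]`, which bears C6, N7 and C8, and partner B is `[CH:1]#[C:4]Cc1ccc(C(F)(F)F)cc1`, which bears C1 and C4.

Partner A is a chain of three heavy atoms, with a formal positive charge on N7 and a formal negative charge on C8. C6 carries one hydrogen and a triple bond to N7, and C8 is a methylene end. Partner B has a terminal triple bond between C1 and C4. C1 carries one hydrogen, while C4 bears a methylene that links it to a benzene ring, and that ring carries the trifluoromethyl group. Two bonds form, C6-C1 and C8-C4. The drawn product carries a five-membered ring of four carbons and one nitrogen. In that ring a double bond joins C1 to C4, another joins C6 to N7, and C8 is a methylene.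

From these structures the forecaster reasoned that the dipole would be strongly nucleophilic. It reasoned that the filled orbital of partner A would meet the empty orbital of the alkyne, and that the orbital gap would be small. It expected the largest coefficient of the filled orbital on C8, probably wrongly, since in this nitrile ylide that coefficient is usually placed on C6; on the forecaster's premise, C8 should attack C4 first and C6 should trail in reaching C1. The forecaster concluded that C8-C4 would be the shorter forming bond at the transition state and that C6-C1 would be the longer one. A small gap and a nucleophilic dipole should give a low barrier, and the transition state should come early, with both forming bonds still long.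

For the two partners the calculation places the HOMO of partner A at -5.8 eV at B3LYP-D3(BJ)/def2-SVP and the LUMO of partner B at -1.0 eV at B3LYP-D3(BJ)/def2-SVP. The other pairing has the HOMO of partner B at -7.3 eV at B3LYP-D3(BJ)/def2-SVP and the LUMO of partner A at -0.5 eV at B3LYP-D3(BJ)/def2-SVP. Set against each other, the gap from the HOMO of partner B to the LUMO of partner A at B3LYP-D3(BJ)/def2-SVP, 6.8 eV, is larger than the gap from the HOMO of partner A to the LUMO of partner B at B3LYP-D3(BJ)/def2-SVP, 4.7 eV.

Energies come next. Unless something else is named, an energy here is an enthalpy at ωB97M-V/def2-TZVP on geometries from B3LYP-D3(BJ)/def2-SVP in the gas phase and a barrier is counted from the complex of the two partners. The climb comes out as a barrier of 14.0 kcal/mol above the complex of the two partners, in enthalpy at ωB97M-V/def2-TZVP//B3LYP-D3(BJ)/def2-SVP in the gas phase. The blind forecast of 10.0 kcal/mol for the barrier in enthalpy above the complex of the two partners at ωB97M-V/def2-TZVP//B3LYP-D3(BJ)/def2-SVP in the gas phase lies 4.0 kcal/mol under the calculated value. The path then runs on to the product, with a reaction energy of -86.3 kcal/mol between the minima at the two ends of the path, in enthalpy at ωB97M-V/def2-TZVP//B3LYP-D3(BJ)/def2-SVP in the gas phase.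

Turning to the transition state, the optimised structure has C6-C1 at 2.42 Å at the transition state. The forecast of 2.55 Å for C6-C1 is 0.13 Å longer than the calculated value and counts as a hit. The other new bond stands at C8-C4 at 2.48 Å. The forecast of 2.30 Å for C8-C4 is 0.18 Å shorter than the calculated value. Read side by side, C6-C1 at the transition state, 2.42 Å, is shorter than C8-C4, 2.48 Å. The forecast that C8-C4 would be the shorter forming bond does not hold. At the end of the path the ring holds C6-C1 at 1.47 Å at the product end of the path and C8-C4 at 1.51 Å.

The electrons can be followed as well. By bond order is meant the Wiberg bond order in the IAO basis, by charge the IAO charge, at B3LYP-D3(BJ)/def2-SVP. On partner A the calculation has -0.23 e on C6 at the reactant end of the path and -0.12 e on C6 at the transition state. On partner B the matching pair is -0.02 e on C4 at the reactant end of the path and -0.08 e on C4 at the transition state. Across the two molecules, partner A has given up 0.10 e of charge at the transition state, and partner B has taken up 0.10 e of charge at the transition state.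

For the bonds of the starting partners, the saddle point has a bond order of 2.63 for C1-C4 at the transition state and a bond order of 1.47 for N7-C8. The forming bonds show a bond order of 0.23 for C6-C1 and a bond order of 0.21 for C8-C4. On average the two forming bonds stand at 21% of their change in bond order. At the transition state, C6-C1 and C8-C4 are about equally far along. Along the path the bonds change in one stage. As for the position of the saddle point on the path, the blind forecast that the transition state would be early holds: this is an early transition state.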